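The forecaster thought at once of the acetyl group on the diazo carbon, which would pull electron density away and leave a poorer nucleophile. That thought needs the whole picture before it can be tested, and the step is drawn as `CC(=O)[CH:5]=[N+:7]=[N-:6].COC[C:1]#[CH:3]>>COC[C:1]1=[CH:3][C@H:5](C(C)=O)[N:7]=[N:6]1`. As drawn, from left to right, this step is a 1,3-dipolar cycloaddition of a diazo compound to an alkyne. Partner A is `CC(=O)[CH:5]=[N+:7]=[N-:6]`, which bears C5, N6 and N7, and partner B is `[CH:3]#[C:1]COC`, which bears C1 and C3.

What can be read off the drawing? C5 carries the acetyl group, N7 stands between C5 and N6, and C1 carries the methoxymethyl group, while C3 is the terminal alkyne carbon. Two bonds form, C5-C3 and N6-C1, and a ring of five atoms closes. C5-N7 drops to a single bond. C3-C1, drawn triple in partner B, is drawn double in the ring, and N7-N6 is drawn double on both sides. The drawing leaves three things open: how high the climb is, how long the two new bonds are at the transition state, and how far along the path that transition state stands.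

The forecaster judged partner B essentially unactivated, since a methoxymethyl group should be neither strongly donating nor strongly withdrawing. It reasoned that neither partner was pushed toward a strongly polarized interaction. It expected the step to rely on ordinary orbital overlap and to pay the entropic price of bringing two molecules together. The forecaster concluded with a definite figure for the barrier in free energy.

The forecaster reasoned that the carbon end of the diazo compound would be the better-matched end for C3. It expected C5-C3 to be the more developed bond at the transition state, with a definite length attached. It expected N6-C1 to stay longer, because the nitrogen end should be less nucleophilic once the acetyl group pulled density through the carbon end. The forecaster judged the transition state central, since the bonds should still be long and the alkyne only modestly bent.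

Each of these claims needs its own number, and the plainest one to check is a distance. The optimised saddle point has C5-C3 measuring 2.19 Å at the transition state. The forecast of 2.25 Å for C5-C3 is 0.06 Å longer than the calculated value and counts as a hit. The second new bond is the next thing to measure, and the structure shows N6-C1 measuring 2.29 Å. The forecast of 2.55 Å for N6-C1 is 0.26 Å longer than the calculated value. A distance needs a reference, and the finished ring supplies one, with C5-C3 measuring 1.49 Å at the product end of the path and N6-C1 measuring 1.43 Å.

How much bond exists at these separations? For that question, bond orders are Wiberg bond orders in the IAO basis and charges are IAO charges, at B3LYP-D3(BJ)/def2-SVP. The saddle point has a C5-C3 bond order of 0.33 at the transition state and an N6-C1 bond order of 0.27. What of the bonds that are being given up? The same structure shows a C5-N7 bond order of 1.26, a C3-C1 bond order of 2.52 and an N7-N6 bond order of 2.29. Set against the whole path, C5-C3 has made 32% of its change in bond order, and N6-C1 has made 24% of its change in bond order. The two forming bonds have made 28% of their change in bond order on average. The blind forecast that the transition state would be central does not hold: the transition state is early.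

Is this a true saddle point, and what moves in it? The structure has a single imaginary frequency of 475i cm-1. C5-C3 makes up 64% of the stretching of the two forming bonds in the imaginary mode, and N6-C1 makes up 36% of the stretching of the two forming bonds in the imaginary mode.

Does charge pass between the molecules on the way there? Partner A has given up 0.06 e of charge at the transition state, and partner B has taken up 0.06 e of charge at the transition state. On the carbon end of partner A, the calculation has C5 with a charge of -0.27 e at the reactant end of the path and C5 with a charge of -0.16 e at the transition state.

Energies are the remaining question, and their terms have to be fixed before any of them is trusted: unless the sentence names something else, read every energy as free energy (low modes after Grimme, 1 atm) at ωB97M-V/def2-TZVP on geometries from B3LYP-D3(BJ)/def2-SVP in the gas phase and every barrier as measured from the separated molecules. Which orbital pairing lies closer? Partner A has the HOMO of partner A at -6.9 eV at B3LYP-D3(BJ)/def2-SVP and the LUMO of partner A at -2.2 eV at B3LYP-D3(BJ)/def2-SVP. Partner B has the HOMO of partner B at -7.4 eV at B3LYP-D3(BJ)/def2-SVP and the LUMO of partner B at 0.6 eV at B3LYP-D3(BJ)/def2-SVP. The gap from the HOMO of partner A to the LUMO of partner B at B3LYP-D3(BJ)/def2-SVP, 7.4 eV, is larger than the gap from the HOMO of partner B to the LUMO of partner A at B3LYP-D3(BJ)/def2-SVP, 5.2 eV.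

What does it cost to bring each molecule into shape? The electronic distortion energy of partner B at B3LYP-D3(BJ)/def2-SVP in the gas phase, 8.6 kcal/mol, is smaller than that of partner A, 20.4 kcal/mol. The account closes in electronic energy: the 20.4 kcal/mol of electronic energy to distort partner A, the 8.6 kcal/mol of electronic energy to distort partner B and the electronic interaction energy of -16.0 kcal/mol between them add up to the barrier of 13.0 kcal/mol in electronic energy above the separated molecules at B3LYP-D3(BJ)/def2-SVP in the gas phase.

Is the step worth making at all? Between its two ends the calculation has a -32.2 kcal/mol reaction energy in free energy (low modes after Grimme, 1 atm) between the separate, relaxed molecules of the two sides at ωB97M-V/def2-TZVP//B3LYP-D3(BJ)/def2-SVP in the gas phase. That leaves the number the whole inquiry was after, and on the way to the ring the molecules must pass a barrier that comes to 30.5 kcal/mol in free energy (low modes after Grimme, 1 atm) above the separated molecules at ωB97M-V/def2-TZVP//B3LYP-D3(BJ)/def2-SVP in the gas phase. The blind forecast of 27.0 kcal/mol for the barrier in free energy (low modes after Grimme, 1 atm) above the separated molecules at ωB97M-V/def2-TZVP//B3LYP-D3(BJ)/def2-SVP in the gas phase lies 3.5 kcal/mol under the calculated value.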